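`C/[N+:8]([CH2-:9])=[CH:5]/C.C[C:2]#[C:3]C(F)(F)F>>C[N:8]1[CH2:9][C:2](C)=[C:3](C(F)(F)F)[C@@H:5]1C`

`C=C/[CH:5]=[N+:8](/C)[CH2-:9].C[C:2]#[C:3]C(F)(F)F>>C=C[C@H:5]1[N:8](C)[CH2:9][C:2](C)=[C:3]1C(F)(F)F`

The two reactions shown share their class: either one, taken from left to right as drawn, is a 1,3-dipolar cycloaddition of an azomethine ylide to an alkyne.

One group is changed between the two structures: the methyl member has a methyl group on C5 where the vinyl member has a vinyl group. On the left-hand side of each reaction stand two separate molecules. One is the ylide, in which N8 carries a formal positive charge and C9, a methylene end, a formal negative charge, with C5 double-bonded to N8. The other is the alkyne, the same molecule in both members, with C2 and C3 joined by the triple bond and a trifluoromethyl group on C3. On the right-hand side stands one molecule, a five-membered ring of N8, C9, C2, C3 and C5, with both formal charges gone. The right-hand side has two bonds that the left-hand side has not: C5-C3 and C9-C2. No link between two atoms is gone outright. C5-N8 drops to a single bond, and C3-C2 is a double bond on the right-hand side. The changed group stands on C5 on both sides, so it sits directly on an atom whose bonds change: on the left-hand side on the ylide carbon double-bonded to N8, on the right-hand side on the ring carbon between N8 and C3.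

Lower means further towards the negative; at 1.0 kcal/mol or less apart, two reaction energies are too close to call; the four numbers rest on the structures optimised at B3LYP-D3(BJ)/def2-SVP, on which the harmonic frequencies are computed at the same level; only the kind of energy changes; level and medium stay B3LYP-D3(BJ)/def2-SVP and the gas phase; one definition serves both members: right-hand side less left-hand side, taken between the separate, relaxed molecules of the two sides; the zero-point-corrected energy of a molecule is its electronic energy together with what its harmonic vibrations hold at absolute zero.

In electronic energy the reaction energy of the methyl member is -88.0 kcal/mol and that of the vinyl member -81.1 kcal/mol: the methyl member is lower in reaction energy by 6.9 kcal/mol.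

In the zero-point-corrected energy, -82.6 kcal/mol is computed as the reaction energy of the methyl member, -76.4 kcal/mol as that of the vinyl member: the methyl member is lower in reaction energy by 6.2 kcal/mol.

The difference, the vinyl member's reaction energy less the methyl member's, is itself a reaction energy: that of a formal exchange, the vinyl member's reaction run forwards and the methyl member's run backwards.

From electronic energy to the zero-point-corrected energy, +5.4 kcal/mol is the shift of the methyl member's reaction energy and +4.7 kcal/mol that of the vinyl member's; with its sign, the difference is +6.9 kcal/mol before and +6.2 kcal/mol after the change, 0.7 kcal/mol apart.

In this class, where 545 pairs of 374 reactions are counted, 0.3 kcal/mol is the median size of a difference's change, 4.8 kcal/mol that of a reaction energy's shift; in eight pairs out of ten the change is 0.7 kcal/mol or less; for the 468 pairs that can be ranked in electronic energy, the ranking in the zero-point-corrected energy is the same in 458, reversed in none and too close to call in 10; that count includes this pair.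

On a further pair from this class, take the difference in the zero-point-corrected energy to be its value in electronic energy: within 0.7 kcal/mol of that value eight times out of ten; of the 468 ranked pairs the ranking survives in 458; single reaction energies are shifted at least twice as much, 4.8 kcal/mol against 0.3 kcal/mol in the median; what is measured is the change of the kind of energy, not the error of the harmonic treatment.

The rule, applied to this pair, misses by 0.7 kcal/mol, within the 0.7 kcal/mol allowed; and the methyl member keeps the lower reaction energy from electronic energy to the zero-point-corrected energy.

How often such an estimate holds was counted on some computed cases of the class; for further cases it may hold less often.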